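`COc1ccc([C@@H:2]([CH:7]=[CH2:1])[O:8][C:4]#[N:3])cc1`

Notes for later. The ring of atoms in which the bonds change has six members at the saddle point: C2, C7, C1, N3, C4, O8, and back to C2. The step as drawn: `COc1ccc([C@@H:2]([CH:7]=[CH2:1])[O:8][C:4]#[N:3])cc1>>COc1ccc(/[CH:2]=[CH:7]\[CH2:1][N:3]=[C:4]=[O:8])cc1`. The step drawn here, read from left to right, is a [3,3]-sigmatropic rearrangement of an allylic cyanate or thiocyanate to an isocyanate or isothiocyanate.

The reactant is a secondary allylic cyanate with no formal charge anywhere. C2 is its stereocentre, and it carries four different things: a hydrogen, a para-methoxyphenyl group, a vinyl group made of C7 and C1, and O8. That makes C2 both allylic and benzylic. O8 links C2 to the cyano group, whose carbon C4 is triple-bonded to N3. N3 is the terminal atom of the cyano group and bears no substituent. C1 is the methylene end of the vinyl group, and C7 bears one hydrogen. The para-methoxyphenyl group stands outside the six reacting atoms and stays attached to C2 across the whole step, with the methoxy group untouched.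

Now the bonds. N3-C1 forms, joining the cyano nitrogen to the methylene end. O8-C2 breaks, parting the oxygen from the benzylic carbon. On the oxygen side, C4-O8 rises to a double bond, and N3-C4 drops from a triple to a double bond. On the carbon side, C2-C7 rises to a double bond, and C7-C1 drops to a single bond.

The product `COc1ccc(/[CH:2]=[CH:7]\[CH2:1][N:3]=[C:4]=[O:8])cc1` is an isomer of the reactant, also uncharged. New in it are the isocyanate group, standing on the methylene carbon C1, and the alkene between C7 and C2, drawn cis. C2 now bears one hydrogen and the para-methoxyphenyl group, and it is no longer a stereocentre.

Counted from the reactant at its lowest located minimum; in this class one molecule passes through the saddle point; all at B3LYP-D3(BJ)/def2-SVP in the gas phase, the geometries and harmonic frequencies too. Vibrations keep half a quantum each even at absolute zero: the zero-point energy; its change on the way to the saddle point goes into the barrier. This reaction's barrier: 11.8 kcal/mol in electronic energy, 10.9 kcal/mol with zero-point energy; the correction is -0.9 kcal/mol. Four in five of 168 counted reactions of the class show a correction from -1.4 kcal/mol to -0.6 kcal/mol, median -0.9 kcal/mol. Taking 0.9 kcal/mol off the electronic barrier of each of these reactions gave the one with zero-point energy to within 0.5 kcal/mol in at least four cases in five: the margin to keep. 11.8 kcal/mol less 0.9 kcal/mol leaves 10.9 kcal/mol; computed: 10.9 kcal/mol; the gap, 0.0 kcal/mol, lies inside the margin.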